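`COC(=O)[C:6](S(C)(=O)=O)=[N+:1]=[N-:3].c1coc([C:7]#[CH:5])c1`

The diazo carbon C6 of `COC(=O)[C:6](S(C)(=O)=O)=[N+:1]=[N-:3]` carries two groups besides its nitrogen, a methyl ester group and a methylsulfonyl group, and it holds no hydrogen. The ester group is joined to C6 through its carbonyl carbon, the methylsulfonyl group through its sulfur atom. In the partner `c1coc([C:7]#[CH:5])c1`, the alkyne carbon C7 is joined to a furan ring at the ring carbon next to the oxygen, while the other alkyne carbon, C5, is the terminal one and bears one hydrogen. The reaction as drawn is `COC(=O)[C:6](S(C)(=O)=O)=[N+:1]=[N-:3].c1coc([C:7]#[CH:5])c1>>COC(=O)[C@:6]1(S(C)(=O)=O)[N:1]=[N:3][C:7](c2ccco2)=[CH:5]1`. As drawn, from left to right, this step is a 1,3-dipolar cycloaddition of a diazo compound to an alkyne.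

The diazo unit is a chain of three atoms, C6, N1 and N3, with a formal positive charge on the inner nitrogen N1 and a formal negative charge on the outer nitrogen N3. The two alkyne carbons bond to the two ends of that chain. Two bonds form: C6-C5 joins the diazo carbon to the terminal alkyne carbon, and N3-C7 joins the outer nitrogen to the carbon that bears the furan ring. In the same step C6-N1 drops to a single bond, and C5-C7 passes from a triple to a double bond. The product `COC(=O)[C@@:6]1(S(C)(=O)=O)[CH:5]=[C:7](c2ccco2)[N:3]=[N:1]1` contains a new ring of five atoms and no formal charges. Its ring carbon C6 is a stereocentre as drawn and bears both the ester group and the methylsulfonyl group, C7 bears the furan ring, and C5 bears its hydrogen.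

Both barriers are electronic energies in the gas phase, counted from the separated molecules, on geometries from B3LYP-D3(BJ)/def2-SVP. 23.8 kcal/mol at M06-2X/def2-TZVP, 21.9 kcal/mol at ωB97M-V/def2-TZVP: this step's barrier moves by -1.9 kcal/mol between the two. Over 226 steps of the class, computed alike, that change has a median of -1.9 kcal/mol; its middle eight tenths run from -2.4 kcal/mol to -1.4 kcal/mol: this step lies inside that span. In eight of ten or more of these steps the class's median, added to the barrier at M06-2X/def2-TZVP, gave the barrier at ωB97M-V/def2-TZVP to within 0.5 kcal/mol: on a next step of the class computed alike allow for that much. Tried on this step: 21.9 kcal/mol expected, 21.9 kcal/mol found at ωB97M-V/def2-TZVP: off by 0.0 kcal/mol, inside the allowance.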